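Start with the drawing and what each reacting atom carries: `C[N+:3](C)([O-:6])[CH2:7][CH2:4]C#N>>C[N:3](C)[OH:6].N#C[CH:4]=[CH2:7]`. As drawn, from left to right, this step is a Cope elimination.

The starting molecule, `C[N+:3](C)([O-:6])[CH2:7][CH2:4]C#N`, is an amine oxide. N3 carries a formal plus charge and four groups: two methyl groups, the oxygen O6, and the methylene carbon C7. O6 is bonded to N3 alone and carries a formal minus charge, and the two charges stand on neighbouring atoms of a molecule that is neutral overall. C7 holds two hydrogens and is joined to C4. C4 also holds two hydrogens, one of them the named H4, and it bears the cyano group. Follow the bonds from O6 to H4 and you pass through three atoms: N3, C7 and C4. The oxygen and the hydrogen that it takes up belong to the same molecule.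

Two bonds break: H4-C4 and C7-N3. The two methyl groups on N3, the nitrogen-oxygen bond and the cyano group on C4 appear on both sides of the drawing as they are.

The right side holds two neutral molecules, and each has something new. In `C[N:3](C)[OH:6]`, dimethylhydroxylamine, H4-O6 forms; O6 now bears N3 and the former H4 and has no formal charge, and N3 bears three groups and has no formal charge either. In `[CH2:7]=[CH:4]C#N`, acrylonitrile, C4-C7 rises to a double bond; C4 bears the cyano group and one hydrogen, and C7 is a methylene end.

Counted from the reactant at its lowest located minimum; in this class one molecule passes through the saddle point; all at B3LYP-D3(BJ)/def2-SVP in the gas phase, the geometries and harmonic frequencies too. The energy that vibrations keep at absolute zero, the zero-point energy, differs between starting point and saddle point: that difference is added. In electronic energy 11.8 kcal/mol, with zero-point energy 8.8 kcal/mol: this reaction's correction comes to -3.0 kcal/mol. 63 reactions counted for the class: a median correction of -4.3 kcal/mol, four in five between -4.8 kcal/mol and -3.5 kcal/mol. Among these reactions a correction of -4.3 kcal/mol brought the electronic barrier to the one with zero-point energy, within a margin of 0.8 kcal/mol, in at least four cases in five. What the median correction gives here, 7.5 kcal/mol, misses the computed 8.8 kcal/mol by 1.3 kcal/mol: outside the margin.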